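The forecaster could see the drawing of this step, the two bonds that break, the level and the medium. It had no energy, no length and no bond order from the calculation. The drawing is this: `C[C:8]1=[CH:1][CH:9]=[C:7](c2ncco2)[CH2:4][S:10](=O)(=O)[CH2:3]1>>C[C:8](/[CH:1]=[CH:9]\[C:7](c1ncco1)=[CH2:4])=[CH2:3].O=[S:10]=O`.

As drawn, from left to right, this step is a cheletropic loss of sulfur dioxide from a 2,7-dihydrothiepine 1,1-dioxide to a hexa-1,3,5-triene whose middle double bond is cis along the chain.

What do the structures themselves say? The ring has seven atoms. S10 is bound to C3 and to C4, and the chain C8, C1, C9, C7 closes the ring between those two methylene carbons. C8 bears a methyl group and C7 bears an oxazolyl group. When C4-S10 and C3-S10 break, S10 leaves with its two oxygens as sulfur dioxide. C4-C7, C9-C1 and C8-C3 rise to double bonds in the open chain, and C7-C9 and C1-C8 drop to single bonds.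

What could be reasoned from that alone? The forecaster reasoned that a concerted thermal path would be allowed. It expected free sulfur dioxide and a conjugated triene to make the step release energy. The forecaster judged that both points should hold the barrier down. It expected the same two points to place the transition state in the middle of the path.

Would the two ends of the chain behave alike? The forecaster reasoned that they would differ. It mistakenly expected the oxazolyl group on C7 to delocalize charge or radical character as C4 left sulfur; such character can spread from C4 to C9 and C8, but not to C7 or a group on it. On that mistaken premise, the forecaster thought the methyl group on C8 would offer less help at the other end. It expected both carbon-sulfur bonds to be stretched short of rupture at the transition state, with C4-S10 the longer.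

How high is the climb? Unless something else is named, an energy here is an electronic energy at ωB97M-V/def2-TZVP on geometries from B3LYP-D3(BJ)/def2-SVP in the gas phase, and a barrier is counted from the reactant at its lowest located minimum. For the step as a whole the calculation gives a 27.9 kcal/mol reaction energy in electronic energy between the separate, relaxed molecules of the two sides at ωB97M-V/def2-TZVP//B3LYP-D3(BJ)/def2-SVP in the gas phase. The forecast that the step would release energy does not hold in electronic energy at this level. The saddle point has a single imaginary frequency of 251i cm-1. Its height comes out as a barrier of 38.5 kcal/mol in electronic energy above the reactant at its lowest located minimum at ωB97M-V/def2-TZVP//B3LYP-D3(BJ)/def2-SVP in the gas phase. The blind forecast of 25.0 kcal/mol for the barrier in electronic energy above the reactant at its lowest located minimum at ωB97M-V/def2-TZVP//B3LYP-D3(BJ)/def2-SVP in the gas phase came out 13.5 kcal/mol too low.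

How far have the two carbon-sulfur bonds stretched? The intact ring has C4-S10 at 1.84 Å at the reactant end of the path and C3-S10 at 1.84 Å. The calculation then has C4-S10 at 2.54 Å at the transition state; the forecast of 2.50 Å for C4-S10 came out 0.04 Å too short, which counts as a hit. The partner bond shows C3-S10 at 2.18 Å; the forecast of 2.30 Å for C3-S10 came out 0.12 Å too long, which counts as a hit.

Where along the path does the saddle point lie? The bond orders are of Wiberg's kind, in the IAO basis and the charges are IAO charges, at B3LYP-D3(BJ)/def2-SVP. The breaking bonds show C4-S10 with a bond order of 0.19 at the transition state and C3-S10 with a bond order of 0.39. Along the carbon chain the optimised structure has C4-C7 with a bond order of 1.52, C9-C1 with a bond order of 1.56 and C8-C3 with a bond order of 1.38. Next to them stand C7-C9 with a bond order of 1.23 and C1-C8 with a bond order of 1.30. The sulfur atom carries 1.92 e on S10 at the reactant end of the path and 1.47 e on S10 at the transition state.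

C4-S10 stands at 74% of its change in bond order, and C3-S10 stands at 50% of its change in bond order. The two breaking bonds have made 62% of their change in bond order on average, with a synchronicity of 0.81 at the transition state. In the motion across the saddle, C4-S10 makes up 34% of the stretching of the two breaking bonds in the imaginary mode, and C3-S10 makes up 66% of the stretching of the two breaking bonds in the imaginary mode. The path has a single stage, and along the path C4-S10 changes before C3-S10. C4-S10 is further along than C3-S10 at the transition state. On the place of the saddle point along the path, the blind forecast that the transition state would be central does not hold: the transition state is late.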